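The bonds to make and break come straight off the drawing: `COC(=O)[N-:1][N+:5](C)=[CH2:8].CO[C:2](C)=[CH2:3]>>COC(=O)[N:1]1[N:5](C)[CH2:8][CH2:3][C@:2]1(C)OC`. The step drawn here, read from left to right, is a 1,3-dipolar cycloaddition of an azomethine imine to an alkene. Two bonds form: C8-C3 and N1-C2. Nothing is cut outright as drawn; C8-N5 drops to a single bond, and C3-C2 drops to a single bond. On the left stand two molecules. The azomethine imine is an open chain of C8, N5 and N1: C8 is a methylene end, double-bonded to N5; N5 carries a methyl group and the positive formal charge; N1 carries the negative formal charge and a methoxycarbonyl group. The alkene has a methylene end, C3, and at its other end C2, which bears a methyl group and a methoxy group. On the right stands one molecule, a saturated five-membered ring with two nitrogens side by side and no formal charges. In this product C8 and C3 are two methylene groups in a row, joined by the new bond. The new bond from N1 ends at C2, which now has four different substituents: N1, C3, the methyl group and the methoxy group. The drawing gives C2 one fixed configuration. One set of geometries, optimised at B3LYP-D3(BJ)/def2-SVP, serves both levels; by reaction energy is meant the difference between the separate, relaxed molecules of the two sides; the energies are electronic, in the gas phase. This step's reaction energy is -37.7 kcal/mol at B3LYP/def2-SVP and -47.4 kcal/mol at B3LYP-D3(BJ)/def2-SVP: a shift of -9.7 kcal/mol. Over 238 counted steps of this class, the shift has its median at -8.8 kcal/mol; -10.7 kcal/mol to -7.3 kcal/mol holds eight of ten; this step, one of those counted, lies inside that span. As to a further step of the class, take 8.8 kcal/mol off the value at B3LYP/def2-SVP, and the result estimates that step's reaction energy at B3LYP-D3(BJ)/def2-SVP; 1.9 kcal/mol is the margin, as far as that span reaches from the median; it is the shift's spread that the margin measures: how near either level comes to the true value is another matter. Applied to this step, the rule turns -37.7 kcal/mol into -46.5 kcal/mol (less 8.8 kcal/mol); at B3LYP-D3(BJ)/def2-SVP the calculation gives -47.4 kcal/mol; the two values lie 0.9 kcal/mol apart, inside the margin.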